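Which groups sit on or next to the reacting atoms in `COC(=O)[C:10]1=[C:8](c2ccoc2)[N:5](C)[C:1](=[O:7])[C:4]1=[O:2]>>COC(=O)[C:10](/[C:8](c1ccoc1)=[N:5]/C)=[C:4]=[O:2].[C-:1]#[O+:7]`?

The reactant, `COC(=O)[C:10]1=[C:8](c2ccoc2)[N:5](C)[C:1](=[O:7])[C:4]1=[O:2]`, is built on a five-membered ring of one nitrogen and four carbons. Going round that ring by the labels, the atoms are N5, C1, C4, C10 and C8. N5 carries a methyl group. C1 and C4 are neighbouring carbonyl carbons, with O7 on C1 and O2 on C4. C10 stands between C4 and C8 and carries a methyl ester group, attached through the carbonyl carbon of the ester. C8 stands between C10 and N5 and carries a furan ring, attached through a ring carbon that is one atom removed from the furan oxygen. C10 and C8 are joined by a double bond. None of these ring atoms carries a hydrogen.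

The step drawn here, read from left to right, is a loss of carbon monoxide from a pyrrole-2,3-dione to an imidoylketene.

What leaves, and what stays? The small product, `[C-:1]#[O+:7]`, consists of C1 and O7. The rest of the reactant stays in one molecule, `C/N=C(/C(=C=O)C(=O)OC)c1ccoc1`, which has no ring left apart from the furan.

Which bonds break? C1 is bonded to N5, C4 and O7 in the reactant. Two bonds break, N5-C1 and C1-C4, and these are the two that hold C1 in the ring. No bond forms between atoms that were apart in the reactant.

What becomes of the bonds that remain? N5-C8 rises to a double bond, which gives an imine carbon at C8. C10-C8 drops to a single bond. C4-C10 rises to a double bond, and C4 is then the central carbon of the ketene, with C10 on one side and O2 on the other. C1-O7 rises to the triple bond of the departing molecule.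

What do the reacting atoms bear in the imidoylketene? C10 is bonded to C4, C8 and the carbonyl carbon of the ester. C8 is bonded to C10, N5 and the furan ring. N5 is bonded to C8 and its methyl group. The methyl ester group, the furan ring and the methyl group all stay on the atoms where the reactant has them.

How far a bond has come means the share that it has made of its change in Wiberg bond order between the path's two ends; energies are electronic, at B3LYP-D3(BJ)/def2-SVP, in the gas phase, counted from the minimum at the reactant end of the path. 47.0 kcal/mol up to the saddle point, +37.6 kcal/mol from end to end of the path. The saddle point has N5-C1 at 2.10 Å (bond order 0.30) and C1-C4 at 2.27 Å (bond order 0.24).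

73%: so far, on the mean, the two breaking bonds have come at the saddle point; over 49 steps of the class, computed alike, the median is 75%, and the middle eight tenths run from 71% to 78%: this step lies inside that span. Halved at the median of their reaction energies, +39.7 kcal/mol, these steps show a median of 73% at the saddle points of the less uphill half and of 75% in the other half: in this class the bonds have come less far at the saddle points of the less uphill steps; this step is of the less uphill half. From class to class: of the 87 classes computed alike, the third whose median reaction energies are the most downhill (-107.9 kcal/mol to -31.5 kcal/mol) has its classes' saddle points at a median of 27%, the middle third 39%, the third at the uphill end (-9.5 kcal/mol to +39.7 kcal/mol) 51%; this step's class, at +39.7 kcal/mol, is of the last third; for related steps textbooks know this direction, the more downhill the earlier the saddle point, as the Hammond postulate. Eight of ten or more of the steps of this step's class keep within 4 points of its median; allow for as much on a next step of the class; less far the less uphill that next step is. This step's reaction energy is better taken from ωB97M-V/def2-TZVP, which on the same geometries gives +27.2 kcal/mol. At ωB97M-V/def2-TZVP the median reaction energy for this step's class would be about +31 kcal/mol in place of +39.7 kcal/mol.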